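`C1CC1[N+:1](=[CH2:8])[O-:7].C[C:4](C)=[CH:5]OC(F)(F)F`

Let us put the two new bonds on the board, C8-C5 and O7-C4, and write the step beside them: `C1CC1[N+:1](=[CH2:8])[O-:7].C[C:4](C)=[CH:5]OC(F)(F)F>>C[C:4]1(C)[O:7][N:1](C2CC2)[CH2:8][C@@H:5]1OC(F)(F)F`. As drawn, from left to right, this step is a 1,3-dipolar cycloaddition of a nitrone to an alkene.

On the left, N1 carries a formal positive charge and the cyclopropyl ring, C8 is its methylene end, and O7 carries a formal negative charge. On the other partner, C4 bears two methyl groups and C5 bears the trifluoromethoxy group. C8-C5 forms, and O7-C4 forms. No bond breaks outright. C8-N1 drops to a single bond. C5-C4 drops to a single bond. The product is a five-membered ring of O7, N1, C8, C5 and C4, and the cyclopropyl ring stays on N1.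

Our saddle point and the minima on both sides are optimised at B3LYP-D3(BJ)/def2-SVP, and every other level we use is a single point on those structures. At that saddle point the reacting atoms form a ring of five atoms, and the shape is exo. So we have three things to ask. How high is the barrier at each level? What is the reaction energy at each level? And how far does each single point stand from the geometry's own level?

For the energies, here the level is B3LYP-D3(BJ)/def2-SVP in the gas phase, energies are told in electronic energy and a barrier is measured from the separated molecules, save where something else is named. We take the levels one functional after another, and within each functional one basis set after another. At the geometry's own level, the calculation gives a barrier of 11.5 kcal/mol at B3LYP-D3(BJ)/def2-SVP in the gas phase, in electronic energy, above the separated molecules. The first single point returns a barrier of 13.2 kcal/mol at M06-2X/6-31G(d)//B3LYP-D3(BJ)/def2-SVP in the gas phase, in electronic energy, above the separated molecules. Its companion with the second basis set returns a barrier of 17.5 kcal/mol at M06-2X/def2-TZVP//B3LYP-D3(BJ)/def2-SVP in the gas phase, in electronic energy, above the separated molecules. Next on the board we write a barrier of 10.9 kcal/mol at PBE0-D3(BJ)/def2-SVP//B3LYP-D3(BJ)/def2-SVP in the gas phase, in electronic energy, above the separated molecules. Beside it goes a barrier of 15.2 kcal/mol at PBE0-D3(BJ)/def2-TZVP//B3LYP-D3(BJ)/def2-SVP in the gas phase, in electronic energy, above the separated molecules. The list of barriers closes with a barrier of 16.0 kcal/mol at ωB97M-V/def2-TZVP//B3LYP-D3(BJ)/def2-SVP in the gas phase, in electronic energy, above the separated molecules.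

Now the reaction energies, in the same order. We start from a -31.7 kcal/mol reaction energy at B3LYP-D3(BJ)/def2-SVP in the gas phase, in electronic energy, between the separate, relaxed molecules of the two sides. The next pair of entries is a -41.4 kcal/mol reaction energy at M06-2X/6-31G(d)//B3LYP-D3(BJ)/def2-SVP in the gas phase, in electronic energy, between the separate, relaxed molecules of the two sides and a -33.7 kcal/mol reaction energy at M06-2X/def2-TZVP//B3LYP-D3(BJ)/def2-SVP in the gas phase, in electronic energy, between the separate, relaxed molecules of the two sides. The pair after that is a -38.2 kcal/mol reaction energy at PBE0-D3(BJ)/def2-SVP//B3LYP-D3(BJ)/def2-SVP in the gas phase, in electronic energy, between the separate, relaxed molecules of the two sides and a -32.8 kcal/mol reaction energy at PBE0-D3(BJ)/def2-TZVP//B3LYP-D3(BJ)/def2-SVP in the gas phase, in electronic energy, between the separate, relaxed molecules of the two sides. The column ends with a -36.5 kcal/mol reaction energy at ωB97M-V/def2-TZVP//B3LYP-D3(BJ)/def2-SVP in the gas phase, in electronic energy, between the separate, relaxed molecules of the two sides.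

That leaves the third question, and we keep the same order of levels for it. Set against B3LYP-D3(BJ)/def2-SVP, M06-2X/6-31G(d)//B3LYP-D3(BJ)/def2-SVP raises the barrier, counted from the separated molecules, by 1.7 kcal/mol; both barriers are in electronic energy in the gas phase. With the second basis set, set against B3LYP-D3(BJ)/def2-SVP, M06-2X/def2-TZVP//B3LYP-D3(BJ)/def2-SVP raises the barrier, counted from the separated molecules, by 6.0 kcal/mol; both barriers are in electronic energy in the gas phase. Then we come to the next pair, where set against B3LYP-D3(BJ)/def2-SVP, PBE0-D3(BJ)/def2-SVP//B3LYP-D3(BJ)/def2-SVP moves the barrier, counted from the separated molecules, by 0.6 kcal/mol: the two values count as about the same; both barriers are in electronic energy in the gas phase. On the line beneath it, set against B3LYP-D3(BJ)/def2-SVP, PBE0-D3(BJ)/def2-TZVP//B3LYP-D3(BJ)/def2-SVP raises the barrier, counted from the separated molecules, by 3.7 kcal/mol; both barriers are in electronic energy in the gas phase. The final line on the board reads like the others: set against B3LYP-D3(BJ)/def2-SVP, ωB97M-V/def2-TZVP//B3LYP-D3(BJ)/def2-SVP raises the barrier, counted from the separated molecules, by 4.5 kcal/mol; both barriers are in electronic energy in the gas phase.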